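Read as drawn, the reaction `C[C:4](=[O:8])[N:3](c1cccc(Cl)c1)[SiH3:2]>>C/[C:4]([O:8][SiH3:2])=[N:3]\c1cccc(Cl)c1` places three groups around N3 on its left side: a silyl group through Si2, a chlorophenyl ring, and an acetyl group through C4. The starting molecule, `C[C:4](=[O:8])[N:3]([SiH3:2])c1cccc(Cl)c1`, is an amide whose nitrogen carries silicon in place of hydrogen. Si2 bears three hydrogens and has N3 as its fourth neighbour. C4 bears a methyl group, is doubly bonded to O8 and singly bonded to N3. O8 has C4 as its one neighbour. On the aryl ring, the chlorine stands meta to the ring carbon bonded to N3.

The product, `C/[C:4](=[N:3]\c1cccc(Cl)c1)[O:8][SiH3:2]`, holds the same atoms joined differently. Si2 now stands on O8, and C4 is doubly bonded to N3, which keeps the aryl ring as its other substituent.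

As drawn, from left to right, this step is a 1,3-shift of a silyl group from nitrogen to oxygen.

The reacting atoms are Si2, N3, C4 and O8. N3, C4 and O8 form a chain, and Si2 stands on one end of that chain in the reactant and on the other end in the product. One bond forms in this step, Si2-O8, and one breaks, Si2-N3. In the same step, N3-C4 rises to a double bond and C4-O8 drops to a single bond.

Counting neighbours gives the same account from the other direction. N3 has three neighbours on the left side and two on the right, and O8 goes from one neighbour to two. C4 has three neighbours on both sides, the methyl carbon, N3 and O8, and Si2 has four on both sides, its three hydrogens and one heavy atom, which is N3 in the reactant and O8 in the product.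

The methyl group on C4 stays as it is, and the chlorophenyl ring stays on N3 with its chlorine on the same ring carbon. Neither structure carries a formal charge.

How far a bond has come means the share that it has made of its change in Wiberg bond order between the path's two ends; energies are electronic, at B3LYP-D3(BJ)/def2-SVP, in the gas phase, counted from the minimum at the reactant end of the path. The barrier comes to 12.1 kcal/mol, the reaction energy to +2.3 kcal/mol. The saddle point in numbers: Si2-O8 1.94 Å (bond order 0.44) and Si2-N3 2.04 Å (bond order 0.46). At the saddle point the two forming and breaking bonds have come 52% of their way on the mean; its class, 120 steps computed alike, has a median of 51%, with eight of ten from 48% to 55%: this step lies inside that span. These steps split at their median reaction energy, +4.6 kcal/mol: the less uphill half has its saddle points at a median of 49%, the other half at 52%: 3 points apart, the less uphill half the less far along, but step by step the tie is weak (a correlation of +0.49 between reaction energy and progress; under +0.50): in this class the two halves do not part clearly; this step is of the less uphill half. Its class beside two others computed alike, in the order of their median reaction energies; each gives that median and the median of how far the bonds have come at the saddle points: 81 steps of the kind a gas-phase insertion of a singlet carbene into the O-H bond of a single alcohol molecule: -64.2 kcal/mol, 48%; 212 steps of the kind a 1,3-dipolar cycloaddition of an azimine to an alkene: -29.1 kcal/mol, 38%; this step's own class, 120 steps: +4.6 kcal/mol, 51%. Within 4 points of the median of this step's class: there lie eight of ten or more of its steps, and so much a next step of the class has to allow for.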